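Looking at `[C@H]1(C[N:2](CC1)CCC[CH2:8][Br:9])Nc1nc(nc2c1cccc2)-c1cc(ccc1O)C(C)C>>c1c2nc(nc(c2ccc1)N[C@@H]1C[N+:2]2(CCC[CH2:8]2)CC1)-c1c(ccc(c1)C(C)C)O.[Br-:9]`, the forecaster thought about charge. Two neutral groups would become a cation and an anion, and the forecaster judged this the main energetic cost.

Read left to right, the step is a cyclisation in which an amine displaces bromide from its own chain.

Reading the drawing myself: the reactant has a saturated ring whose nitrogen, N2, bears a four-carbon chain. The terminal carbon of that chain is C8, and it carries Br9. N2-C8 forms and C8-Br9 breaks. The reactant has no formal charge. The product has a positive formal charge on N2, and bromide stands apart as the anion.

Back to the forecast, the barrier part. Several features should lower the barrier. The tether should hold the nucleophile close, and only a few chain rotors should freeze. A five-membered closure should be a favourable size. Bromide should be a good leaving group, and a tertiary alkyl amine should be a strong nucleophile. The forecaster thought the distant ring groups would not conjugate with the reacting centre. It reasoned that any weak help they gave the departing bromide would be shared by the reactant. The forecaster concluded with one figure for the barrier.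

Then the geometry. The forecaster reasoned that charge would have to separate unaided, so the transition state should be fairly late. C8-Br9 should be stretched well beyond its normal length, and N2-C8 should stay longer than a finished ammonium bond.

Now the calculation. The energies and geometries stem from OrbMol v2, which is a neural network potential. For the energies, the measure is gas-phase free energy (1 atm, 298 K, low modes treated after Grimme), from the minimum at the start of the path, if nothing else is said.

The climb comes out as a 29.1 kcal/mol barrier. The blind guess of 23.0 kcal/mol for the barrier lay 6.1 kcal/mol too low. For the whole step, the computation returns a reaction energy of 5.3 kcal/mol from start to end of the path, with the products still together as an ion pair. The path started from one initial conformer.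

On to the bonds themselves. For the numbers that describe them, GFN2-xTB yielded the Wiberg bond orders. The saddle point has N2-C8 with a bond order of 0.37 at the transition state and C8-Br9 with a bond order of 0.52.

Lengths next. For the carbon-bromine bond, the optimised structures show C8-Br9 measuring 1.95 Å at the path's reactant end and C8-Br9 at 2.52 Å in the transition state. The guess of 2.55 Å for C8-Br9 was 0.03 Å too long.

For the new carbon-nitrogen bond, the optimised structures show an N2-C8 length of 1.50 Å at the product end of the path and N2-C8 at 1.98 Å at the saddle. The guess of 2.10 Å for N2-C8 ended up 0.12 Å too long. The potential mimics ωB97M-V in def2-TZVPD. The reaction energy is uphill only because nothing solvates the ions in the gas phase: in a polar solvent such a ring closure runs downhill, to the ammonium salt.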